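Look at the drawing with me: `C[C:3]1=[C:9](C)[C@H:7](c2cccnc2)[C:2]1=O>>C[C:3](/[C:9](C)=[CH:7]\c1cccnc1)=[C:2]=O`. What sits at the reacting atoms? C3 carries a methyl group, C9 carries a methyl group, and C7 carries one hydrogen and a pyridine ring, joined through a carbon with one ring carbon between it and the nitrogen. The step drawn here, read from left to right, is an electrocyclic ring opening of a cyclobutenone to a vinylketene. What do you have on the left? You have `C[C:3]1=[C:9](C)[C@H:7](c2cccnc2)[C:2]1=O`, a four-membered carbon ring holding a ketone and one ring double bond. C2 is the carbonyl carbon, bonded to C3 and C7, and C7 is a stereocentre. And on the right? You have `C[C:3](=[C:2]=O)/[C:9](C)=[CH:7]\c1cccnc1`, an open chain with a ketene unit at one end, in which C2 has just two neighbours, C3 and the oxygen. C7 is now an alkene carbon, and the pyridine ring stands on it. Which bonds are gone, and which are new? Take the atom pairs one at a time. C2-C7 breaks. C2-C3 rises to a double bond. C9-C7 rises to a double bond. C3-C9 drops to a single bond. Each reaction energy is taken between the minima at the two ends of the path; the two levels differ in how the energy is computed, not in the structures: the geometries are those of B3LYP-D3(BJ)/def2-SVP; electronic energies in the gas phase are used throughout. The reaction energy of this step is 3.5 kcal/mol at M06-2X/def2-TZVP, 6.4 kcal/mol at ωB97M-V/def2-TZVP; that is a shift of +2.9 kcal/mol. In this class, with 127 steps counted, the same change of level shifts the reaction energy by +2.6 kcal/mol in the median, by +2.1 kcal/mol to +3.4 kcal/mol in eight of ten; this step, one of those counted, lies inside that span. On a further step of the class, the estimate of the reaction energy at ωB97M-V/def2-TZVP is the value at M06-2X/def2-TZVP plus 2.6 kcal/mol, give or take 0.8 kcal/mol (how far that span reaches from its median); it is the shift's spread that the margin measures: how near either level comes to the true value is another matter. For this step the rule yields 3.5 kcal/mol plus 2.6 kcal/mol, that is 6.1 kcal/mol, where ωB97M-V/def2-TZVP gives 6.4 kcal/mol, a gap of 0.3 kcal/mol, inside the margin.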